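The single change between the two reactions sits on the aldehyde partner: `O=CCc1ccc(F)cc1` carries a 4-fluorophenyl group on the methylene carbon beside the carbonyl group, and `O=CCF` carries a fluorine atom on that carbon. The other partner, `COc1ccco1`, is the same in both. The 4-fluorophenyl reaction is drawn as `CO[c:3]1o[cH:1][cH:7][cH:2]1.Fc1ccc(C[CH:5]=[O:9])cc1>>CO[C@:3]12O[C@H:1]([CH:7]=[CH:2]1)[C@H:5](Cc1ccc(F)cc1)[O:9]2`. C1 and C3 are the ring carbons joined to the ring oxygen, and C3 bears the methoxy group. Two bonds form, C1-C5 and C3-O9. C5-O9 drops to a single bond, as do C1-C7 and C2-C3, while C7-C2 rises to a double bond. The changed group stands on the carbon next to C5, an atom that gains a bond, and O9 lies one atom beyond C5.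

How high is the barrier in each member? Which new bond has come further at each transition state, and what charge sits on C5? Where does each step end?

Throughout, energies are given in electronic energy at ωB97M-V/def2-TZVP//B3LYP-D3(BJ)/def2-SVP in the gas phase and a barrier is counted from the separated molecules, unless something else is named. In the calculation, from the fluoro member to the 4-fluorophenyl member the barrier in electronic energy above the separated molecules at ωB97M-V/def2-TZVP//B3LYP-D3(BJ)/def2-SVP in the gas phase goes up by 2.7 kcal/mol, from 10.9 kcal/mol to 13.6 kcal/mol.

The transition state of each member is endo, its reacting atoms forming a ring of six atoms. For the new bonds and the reacting atoms, charges are IAO charges and bond orders are Wiberg bond orders in the IAO basis, at B3LYP-D3(BJ)/def2-SVP. Taking C1-C5 and C3-O9 as a pair, C1-C5 is further along than C3-O9 at the transition state of the 4-fluorophenyl member, and at the transition state of the fluoro member, C1-C5 is further along than C3-O9. Along the path, the transition state is central in both members. Across the reacting atoms, the two members are about the same in the share of its change in bond order that C1-C5 has made, the share of its change in bond order that C3-O9 has made, the charge on C1, the charge on C3 and the charge on O9, all at the transition state. At the atom beside the changed group, the optimised structures show C5 with a charge of 0.15 e at the transition state of the 4-fluorophenyl member and C5 with a charge of 0.13 e at the transition state of the fluoro member.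

As for where the step ends, the reaction energy in electronic energy between the separate, relaxed molecules of the two sides at ωB97M-V/def2-TZVP//B3LYP-D3(BJ)/def2-SVP in the gas phase for the fluoro member, -8.4 kcal/mol, is lower than that for the 4-fluorophenyl member, -7.1 kcal/mol. The energies from the geometry optimisation allow one further comparison: the barrier in electronic energy above the separated molecules at B3LYP-D3(BJ)/def2-SVP in the gas phase for the 4-fluorophenyl member, 11.2 kcal/mol, is higher than that for the fluoro member, 8.0 kcal/mol.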